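How high is the barrier of the step `[c:9]1([cH:5][cH:4]cc(C(Nc2ccccc2)=O)c1)Oc1ccc2n(ccn2)n1.[CH3:3]>>N(c1ccccc1)C(=O)C1C=[C:9](Oc2nn3ccnc3cc2)[C@H:5]([CH:4]C=1)[CH3:3]`, and how long is C5-C3 at the saddle point?

The forecaster could see the structures and the bonds that change, but it could see no number of the calculation. What happens here is an attack of a small carbon radical at a ring carbon of a six-membered aromatic ring. The ring of the substrate carries an amide carbonyl on one carbon and an oxygen on C9, and that oxygen links it to a fused heteroaryl group. C5 is bonded to C4 and C9 and bears a hydrogen. In the product C5 also bears the methyl carbon C3: C5-C3 forms, and C4-C5 and C5-C9 drop to single bonds.

The forecaster reasoned that the step would give up the ring's aromatic character for a new carbon-carbon bond, so it should be exothermic with a barrier to climb. It reasoned that methyl should act as a nearly neutral and slightly nucleophilic radical. The forecaster judged that the carbonyl group para to C5 should stabilise the spin that develops on the ring. The forecaster thought that the oxygen lone pair on C9 should give a small extra stabilisation. It reasoned that the electron-poor fused group should make the ring a little more electrophilic. The forecaster assumed that weak long-range attraction to the large substrate might lower the saddle point too. The forecaster concluded that the barrier should lie somewhat below that for benzene. It expected an early transition state for an exothermic addition, so the forming C5-C3 bond should stay long there.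

Now to the calculation. Numbers mean gas-phase electronic energy, measured from the separate molecules. The origin of both energies and geometries is the neural network potential OrbMol v2. The reaction as drawn has a -19.8 kcal/mol reaction energy between the isolated, relaxed molecules of both sides. The addition faces a barrier that comes to 6.8 kcal/mol. The blind guess of 7.5 kcal/mol for the barrier turned out 0.7 kcal/mol too high. A single starting conformer stands behind the barrier.

The ring bonds at C5 come next, with C4-C5 measuring 1.39 Å at the start of the path and C5-C9 at 1.38 Å at the reactant end. Next stand C4-C5 at 1.41 Å in the transition structure and C5-C9 at 1.40 Å at the saddle. Then come C4-C5 at 1.50 Å at the end of the path and C5-C9 at 1.49 Å at the product end of the path. For the new bond the calculation shows C5-C3 at 1.54 Å at the end of the path and C5-C3 at 2.20 Å at the saddle. The guess of 2.29 Å for C5-C3 turned out 0.09 Å too long. The potential stands in for ωB97M-V in def2-TZVPD. The energy of the separated reactants was raised by four tenths of a kcal/mol, a correction fitted to DFT on similar steps.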